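What has to happen to the bonds in `CN[CH:5]([OH:4])[CH2:6]O.[NH:3]=[CH2:2]>>CN[CH:5]=[O:4].O[CH2:6][CH2:2][NH2:3]`, and how much does the barrier of this step depend on the calculation behind it?

The bonds to be made are C6-C2 and N3-H4, and the bonds to be broken are C6-C5 and H4-O4. What is called its class here: steps of two public data sets, computed anew, whose bonds form, break and change in order between the same elements and in the same pattern as this one's.

Let us take the two molecules in turn. The first, `CN[CH:5]([OH:4])[CH2:6]O`, is a chain of two carbons joined by C6-C5. C5 carries one hydrogen, a methylamino group attached through its nitrogen, and a hydroxyl group made up of O4 and H4. C6 is a methylene carbon that carries a second hydroxyl group. The other molecule, `[CH2:2]=[NH:3]`, is methanimine: C2 carries two hydrogens and is doubly bonded to N3, which carries one hydrogen. The methylamino group and the hydroxyl group on C6 stay as they are drawn, with all their bonds intact.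

Now the changes. C6-C5 breaks, and C6 takes its hydroxyl group with it into a new bond to C2. H4 leaves O4, and N3-H4 forms. C5-O4 rises to a double bond, and C2-N3 drops to a single bond. At the saddle point the reacting atoms form a ring of six atoms: C5, O4, H4, N3, C2 and C6.

The products are `CN[CH:5]=[O:4]` and `[NH2:3][CH2:2][CH2:6]O`. In the first, C5 bears a carbonyl oxygen, O4, and keeps its hydrogen and methylamino group. In the second, the new C6-C2 bond links two methylene carbons, one with the hydroxyl group and one with an amino group, whose nitrogen N3 now bears the former H4.

Gas phase, electronic energies, barriers from the separated molecules; the geometries come from B3LYP-D3(BJ)/def2-SVP. This step's barrier reads 54.4 kcal/mol at M06-2X/def2-TZVP and 55.6 kcal/mol at ωB97M-V/def2-TZVP, a move by +1.2 kcal/mol. Its class, 130 steps computed alike, has a median of +0.6 kcal/mol for that change, with eight of ten from -0.6 kcal/mol to +1.4 kcal/mol: this step lies inside that span. What to allow for on a next step of this class computed alike: 1.2 kcal/mol around the barrier at M06-2X/def2-TZVP with the class's median added, as in eight of ten or more of these steps. For this step the sum is 55.0 kcal/mol and the barrier at ωB97M-V/def2-TZVP 55.6 kcal/mol: 0.6 kcal/mol apart, within the allowance; without the median added the miss is 1.2 kcal/mol; this step is one of the 130 steps counted.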